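Which bonds change in the step `CC(=O)O[C:5]1=[CH:1][CH:2]=[C:4](C)[CH2:6][S:3](=O)(=O)[CH2:7]1>>CC(=O)O[C:5](/[CH:1]=[CH:2]\[C:4](C)=[CH2:6])=[CH2:7].O=[S:3]=O`, and where does this step stand among the steps of its class?

The reacting sulfur S3 carries two oxygens and stands between two methylene carbons, C6 and C7. Next to C6 stands C4, which bears a methyl group. Next to C7 stands C5, which bears an acetoxy group through its oxygen.

As drawn, from left to right, this step is a cheletropic loss of sulfur dioxide from a 2,7-dihydrothiepine 1,1-dioxide to a hexa-1,3,5-triene whose middle double bond is cis along the chain.

The reactant is one ring of seven atoms, six carbons and one sulfur, with two carbon-carbon double bonds joined by one single bond. The product side holds two separate molecules: an open chain of six carbons with three double bonds, and sulfur dioxide, built on S3. C6-S3 breaks and C7-S3 breaks. These are the two bonds that held the sulfur in the ring. The drawing has no new bond between atoms that were unbonded in the reactant: C6 and C7 become the two methylene ends of the chain. C6-C4 rises to a double bond, C2-C1 rises to a double bond and C5-C7 rises to a double bond. C4-C2 drops to a single bond and C1-C5 drops to a single bond.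

Each reaction energy is taken between the separate, relaxed molecules of the two sides; the comparison is of electronic energies in the gas phase; the two levels differ in how the energy is computed, not in the structures: the geometries are those of B3LYP-D3(BJ)/def2-SVP. The reaction energy of this step is 19.8 kcal/mol at B3LYP-D3(BJ)/def2-SVP, 22.0 kcal/mol at B3LYP-D3(BJ)/def2-TZVP: a shift of +2.2 kcal/mol. Over 137 counted steps of this class, shifts run from +1.7 kcal/mol to +3.9 kcal/mol in eight cases of ten, with a median of +3.2 kcal/mol; among those counted, this step lies inside that span. As to a further step of the class, the reaction energy at B3LYP-D3(BJ)/def2-TZVP is estimated as the one at B3LYP-D3(BJ)/def2-SVP plus 3.2 kcal/mol, give or take 1.5 kcal/mol (how far that span reaches from its median); that margin is on the change of level alone. Worked on this step, 19.8 kcal/mol plus 3.2 kcal/mol makes 23.0 kcal/mol; the value computed at B3LYP-D3(BJ)/def2-TZVP is 22.0 kcal/mol, a gap of 1.0 kcal/mol, inside the margin.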